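Student: What do these two molecules do to each other, and which atoms end up joined?

Tutor: Start with the drawing, `N#CC[C:3]#[N+:2][S-:1].CC[C:5](C1CC1)=[O:7]>>CC[C@@:5]1(C2CC2)[S:1][N:2]=[C:3](CC#N)[O:7]1`, and look at what sits at the reacting atoms: a cyanomethyl group on C3 of the one molecule, an ethyl group and a cyclopropyl group on C5 of the other. The step drawn here, read from left to right, is a 1,3-dipolar cycloaddition of a nitrile sulfide to a carbonyl group. The nitrile sulfide holds the three-atom unit C3, N2 and S1, with a positive formal charge on N2, a negative formal charge on S1 and a triple bond between C3 and N2. Its partner is ethyl cyclopropyl ketone, whose carbonyl group is made up of C5 and O7. Two bonds form: C3-O7 joins the carbonyl oxygen to the carbon end of the unit, and S1-C5 joins the sulfur end to the carbonyl carbon. O7-C5 drops to a single bond. C3-N2 is drawn as a double bond in the product, and neither formal charge remains in the drawing. The product's ring has five atoms: S1, N2, C3, O7 and C5. C5 now carries four different substituents and is drawn with one configuration.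

No structure was relaxed in a solvent model: each such model acts on the gas-phase geometries as they are; the level is B3LYP-D3(BJ)/def2-SVP throughout, and the kind of energy is electronic; each barrier stands above the separated molecules. From the gas phase to a conductor-like polarizable continuum model of acetonitrile this step's barrier goes from 2.0 kcal/mol to 6.9 kcal/mol, a shift of +4.9 kcal/mol with the change of medium. With 49 steps of this class counted, a median shift of +3.8 kcal/mol is found, and a span of +2.1 kcal/mol to +5.4 kcal/mol for eight of ten; this step, itself counted, lies within that span. When a further step of the class is taken up, the barrier in the gas phase plus 3.8 kcal/mol serves as the estimate of the one in the conductor-like model of acetonitrile; the margin on that is 1.7 kcal/mol, the span's greatest distance from the median; no error of a continuum model is in that margin, only the spread of the shift. Worked through for this step, 2.0 kcal/mol plus 3.8 kcal/mol equals 5.8 kcal/mol, beside 6.9 kcal/mol computed in the conductor-like model of acetonitrile; the two lie 1.1 kcal/mol apart, inside the margin; without the 3.8 kcal/mol of the rule the gap is 4.9 kcal/mol.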